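Question: how high is the barrier for `COC(=O)c1ccc([N:6]2[CH2:8][CH2:1][C:5]2=O)cc1` to split into `COC(=O)c1ccc([N:6]=[C:5]=O)cc1` and `[CH2:8]=[CH2:1]`, and how far have C1-C5 and C8-N6 come at the transition state?

The forecaster thought at once of a thermally demanding step, with a four-membered ring splitting across two bonds. It reasoned that an even cleavage of both bonds at once should be electronically disfavored. The forecaster argued that the ring would escape this by breaking the two bonds very unevenly. It also reasoned that both fragments would be fully stabilized only once the ring is open, and it concluded that the barrier would remain high.

Which bond should go ahead? The forecaster pictured the ring closing in reverse, with an alkene carbon attacking the carbonyl carbon of the isocyanate and the carbon-nitrogen bond closing later. It inferred that the ring opening should begin with C8-N6. The forecaster argued that the nitrogen should carry the negative charge developing along that bond, helped by the carbonyl and by the aryl ring with its para ester group. C8-N6 should therefore be stretched considerably further than C1-C5, which should stay only moderately stretched. The forecaster concluded that the transition state would be central, with one bond far along and the other only partly so.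

As drawn, from left to right, this step is a [2+2] cycloreversion of a beta-lactam to an alkene and an isocyanate.

In the drawn reactant, N6 bears the aryl ring and is bonded to C5 and C8, and C1 links C8 to the carbonyl carbon C5. C1-C5 and C8-N6 break; C1-C8 rises to a double bond in `C=C`, and N6-C5 rises to a double bond in `COC(=O)c1ccc(N=C=O)cc1`.

Now the energies. The level is ωB97M-V/def2-TZVP//B3LYP-D3(BJ)/def2-SVP in the gas phase and the energies are given in electronic energy, unless something else is named; a barrier is counted from the reactant at its lowest located minimum. The calculation assigns the step a 21.2 kcal/mol reaction energy in electronic energy between the separate, relaxed molecules of the two sides at ωB97M-V/def2-TZVP//B3LYP-D3(BJ)/def2-SVP in the gas phase. Keeping the structures of the saddle point and of the minima on both sides as B3LYP-D3(BJ)/def2-SVP gave them, the barrier in electronic energy above the reactant at its lowest located minimum in the gas phase is 58.5 kcal/mol at B3LYP-D3(BJ)/def2-SVP, 56.4 kcal/mol at B3LYP-D3(BJ)/6-31G(d), 61.1 kcal/mol at M06-2X/def2-TZVP, 65.5 kcal/mol at PBE0-D3(BJ)/def2-SVP and 60.8 kcal/mol at ωB97M-V/def2-TZVP. The blind forecast of 42.0 kcal/mol for the barrier in electronic energy above the reactant at its lowest located minimum at ωB97M-V/def2-TZVP//B3LYP-D3(BJ)/def2-SVP in the gas phase lies 18.8 kcal/mol under the calculated value. Going from the gas phase to the SMD (solvation model based on density) continuum model of acetonitrile at B3LYP-D3(BJ)/def2-SVP, in electronic energy, moves the barrier, counted from the reactant at its lowest located minimum, by 0.7 kcal/mol, which counts as about the same. Going from the gas phase to the SMD (solvation model based on density) continuum model of toluene at B3LYP-D3(BJ)/def2-SVP, in electronic energy, moves the barrier, counted from the reactant at its lowest located minimum, by 0.9 kcal/mol, which counts as about the same.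

Next, the geometry of the two ring bonds. The ring starts out with C1-C5 measuring 1.54 Å at the reactant end of the path and C8-N6 measuring 1.47 Å. The optimised saddle point has C1-C5 measuring 1.91 Å at the transition state. The forecast of 1.95 Å for C1-C5 is 0.04 Å longer than the calculated value and counts as a hit. The second ring bond appears in that structure with C8-N6 measuring 2.26 Å. The forecast of 2.25 Å for C8-N6 is 0.01 Å shorter than the calculated value and counts as a hit.

How far has each bond come in electronic terms? The charges are IAO charges and the bond orders are of Wiberg's kind, in the IAO basis, at B3LYP-D3(BJ)/def2-SVP. Of the bonds that break, the saddle point keeps a C1-C5 bond order of 0.44 at the transition state and a C8-N6 bond order of 0.20. Beside them stand a C1-C8 bond order of 1.43 and an N6-C5 bond order of 1.49. C1-C5 has covered 53% of the way to its product bond order, and C8-N6 has covered 79% of the way to its product bond order. Along the path C1-C5 lags behind C8-N6. Along the path the bonds change in one stage, with a synchronicity of 0.80 at the transition state. On average the two breaking bonds stand at 66% of their change in bond order at the transition state. The blind forecast that the transition state would be central does not hold: this is a late transition state.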